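Let us put the step on the board and read it together: `N#C[C@@H:4]1[C:9](=O)[CH:5]=[C:2]1c1ccccc1F>>N#C/[CH:4]=[C:2](/c1ccccc1F)[CH:5]=[C:9]=O`. On the left we have a four-membered ring that holds a carbonyl group. Let us write the ring atoms in order: C4, C9, C5, C2. C9 is the carbonyl carbon. Next to it stands C4, which carries the cyano group and one hydrogen and is a stereocentre as drawn. On the other side of C9 we find C5, with one hydrogen. C5 is doubly bonded to C2, and C2 carries the fluorophenyl ring, which has its fluorine on the carbon next to the point of attachment. C2 closes the ring by its single bond to C4. On the right the ring is gone: the chain runs from the cyano group through C4, C2, C5 and C9 to the oxygen. C2 keeps the fluorophenyl ring.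

The step drawn here, read from left to right, is an electrocyclic ring opening of a cyclobutenone to a vinylketene.

Across the arrow, C9-C4 breaks, C9-C5 rises to a double bond, C2-C4 rises to a double bond and C5-C2 drops to a single bond. C9 ends up doubly bonded to both C5 and the oxygen.

Here the level is B3LYP-D3(BJ)/def2-SVP in the gas phase, energies are told in electronic energy and a barrier is measured from the minimum at the reactant end of the path, save where something else is named. And by bond order is meant the Wiberg bond order in the IAO basis, by charge the IAO charge.

We keep our eyes on C9-C4, the one bond that breaks. What does this bond measure at our opening point on the path? Once 6% of the stretch of the path in which the bonds change lies behind, the electronic energy at B3LYP-D3(BJ)/def2-SVP in the gas phase has come to 8.9 kcal/mol above the minimum at the reactant end of the path; C9-C4 measures 1.69 Å (bond order 0.78).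

At which point of the stretch has C9-C4 come to the middle of its change? C9-C4 is half changed at 49% of the stretch of the path in which the bonds change.

What do we find for C9-C4 at the next point we take? Once 51% of the stretch of the path in which the bonds change lies behind, the electronic energy at B3LYP-D3(BJ)/def2-SVP in the gas phase has come to 21.3 kcal/mol above the minimum at the reactant end of the path; C9-C4 measures 2.10 Å (bond order 0.44).

The path goes on beyond the point at 51% of that stretch: the energy there is still 24.8 kcal/mol above the minimum at the product end of the path. The calculation gives a -3.5 kcal/mol reaction energy at B3LYP-D3(BJ)/def2-SVP in the gas phase, in electronic energy, between the minima at the two ends of the path.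

Where does the transition state lie? The transition state is reached at 60% of the stretch of the path in which the bonds change.

How far has the bond change come by then? Judged by how far the bond change has come at the transition state, 63% (under 40% early, over 60% late), the transition state is late; the per cent of the stretch says where it lies on the way, which is another measure.

The path runs in one stage.

How high is the climb? The step carries a barrier of 22.0 kcal/mol at B3LYP-D3(BJ)/def2-SVP in the gas phase, in electronic energy, above the minimum at the reactant end of the path, beside a barrier of 25.0 kcal/mol at ωB97M-V/def2-TZVP//B3LYP-D3(BJ)/def2-SVP in the gas phase, in electronic energy, above the minimum at the reactant end of the path.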